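How high is the barrier of this ether's rearrangement, and what do I allow for on a next step of the same kind?

Let us start from the drawing: `Clc1ccc([C@@H:7]([O:3][CH:2]=[CH2:5])[CH:6]=[CH2:1])cc1>>Clc1ccc(/[CH:7]=[CH:6]/[CH2:1][CH2:5][CH:2]=[O:3])cc1`. As drawn, from left to right, this step is a Claisen-type [3,3]-sigmatropic rearrangement of an allyl vinyl or allyl aryl ether, sulfide or amine.

Look at C7 in the reactant. It is a stereocentre and carries four different things: a hydrogen, the ether oxygen O3, the vinyl carbon C6, and a benzene ring with a chlorine para to the point of attachment. That ring is the one substituent other than hydrogen on the reacting atoms, and its chlorine stands outside them. C6 bears one hydrogen and is doubly bonded to C1, a bare methylene end. On the other side of O3 stands a second vinyl group: C2 bears one hydrogen and is doubly bonded to C5, another methylene end. So the chain of reacting atoms runs C1, C6, C7, O3, C2, C5, and the two methylene carbons are its ends.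

Now the bonds. C5-C1 forms and joins those two ends, while O3-C7 breaks in the middle of the chain. C2-O3 rises to a double bond, and so does C7-C6. C5-C2 drops to a single bond, and so does C6-C1. At the transition state the six reacting atoms form a ring, in the shape of a boat. The product is an open-chain aldehyde: C2 bears the carbonyl oxygen O3, and at the other end of the chain stands a trans alkene whose carbon C7 carries the chlorinated ring and is no stereocentre any more.

Counted from the reactant at its lowest located minimum: electronic energies, gas phase, geometries from B3LYP-D3(BJ)/def2-SVP throughout. At B3LYP/def2-SVP this step's barrier is 27.6 kcal/mol, at B3LYP-D3(BJ)/def2-SVP 26.9 kcal/mol: a move by -0.7 kcal/mol. That move has a median of -3.3 kcal/mol in its class (2,091 steps computed alike) and runs from -5.2 kcal/mol to -1.6 kcal/mol in eight of ten: this step lies over the upper end of that span. For a next step of this class computed alike: add the class's median to the barrier at B3LYP/def2-SVP and allow for 1.9 kcal/mol: so near the sum came to the barrier at B3LYP-D3(BJ)/def2-SVP in eight of ten or more of these steps. Held against this step: the sum, 24.3 kcal/mol, lies 2.6 kcal/mol from the barrier at B3LYP-D3(BJ)/def2-SVP, 26.9 kcal/mol: outside the allowance. With the geometries unchanged, a better level, ωB97M-V/def2-TZVP, gives this step a barrier of 35.1 kcal/mol.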